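`[CH:2]#[CH:4].COc1cccc([S:3][OH:8])c1`

I start with the bonds. C2-H8 has to be made, C4-S3 has to be made, and O8-H8 has to be broken, in `[CH:2]#[CH:4].COc1cccc([S:3][OH:8])c1>>COc1cccc([S@@:3]([CH:4]=[CH2:2])=[O:8])c1`. The step drawn here, read from left to right, is a syn addition of a sulfenic acid to an alkyne over five centres, giving the vinyl sulfoxide.

Now I read the structures one at a time. On the left, C2 and C4 are the two carbons of the alkyne, joined by a triple bond, each with its own hydrogen. The second partner is a benzene ring with a methoxy group and, meta to it, S3. S3 carries O8, and O8 carries H8. On the right, S3 still sits on the ring and still holds O8, now by a double bond as drawn. S3 also holds C4. C4 and C2 are joined by a double bond as drawn, and the former H8 sits on C2. So the hydrogen that leaves O8 ends up on C2, and the sulfur ends up on C4, the other carbon. That is my map of the atoms. Three labelled bonds are what I follow, and I follow them by their atoms.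

Now I need two conventions. My convention for energies: unless the sentence names something else, read every energy as electronic energy at B3LYP-D3(BJ)/def2-SVP in the gas phase and every barrier as measured from the complex of the two partners. For the bonds, bond orders are Wiberg bond orders in the IAO basis.

I look at C2-H8, C4-S3 and O8-H8 at a point I pick near the reactant end. At 2% of the stretch of the path in which the bonds change, the electronic energy at B3LYP-D3(BJ)/def2-SVP in the gas phase is 5.2 kcal/mol above the complex of the two partners, with C2-H8 at 1.91 Å (bond order 0.07), C4-S3 at 2.79 Å (0.07), O8-H8 at 0.99 Å (0.79).

Where does the transition state lie? The transition state is reached at 50% of the stretch of the path in which the bonds change.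

How high is the barrier? The climb comes out as a barrier of 15.3 kcal/mol in electronic energy above the complex of the two partners at B3LYP-D3(BJ)/def2-SVP in the gas phase. Beside it stands a barrier of 18.9 kcal/mol in electronic energy above the complex of the two partners at ωB97M-V/def2-TZVP//B3LYP-D3(BJ)/def2-SVP in the gas phase.

The path has a single stage. How far have the bond changes come at the transition state? Judged by how far the bond changes have come, the transition state is early.

Next I go to H8, the atom shared by O8 and C2. I also keep my eye on S3 and C4. I read all three bonds at that point. At 50% of the stretch of the path in which the bonds change, the electronic energy at B3LYP-D3(BJ)/def2-SVP in the gas phase is 15.3 kcal/mol above the complex of the two partners, with C2-H8 at 1.46 Å (bond order 0.35), C4-S3 at 2.36 Å (0.39), O8-H8 at 1.16 Å (0.52).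

At 50% of that stretch the path is not yet at its end: the energy there lies 34.5 kcal/mol above the minimum at the product end of the path. The calculation gives a reaction energy of -19.2 kcal/mol in electronic energy between the minima at the two ends of the path at B3LYP-D3(BJ)/def2-SVP in the gas phase.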